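On the reactant side stands one open chain, `CC(=[C:7]=[O:5])/[CH:6]=[C:3](/N)[OH:2]`. At one end is a ketene unit: C7 is doubly bonded to the oxygen O5 and to a carbon that bears a methyl group. That carbon is joined to C6, a carbon with one hydrogen, and C6 is drawn with a double bond to C3. C3 in turn bears an amino group and the hydroxyl oxygen O2, whose hydrogen is H2. The product is `CC1=[C:7]([OH:5])[CH:6]1[C:3](N)=[O:2]`, a ring of three carbons with a hydroxyl group on C7 and a carboxamide group on C6.

Read forward from the drawing, C6-C7 forms and closes the small ring. The hydrogen changes its oxygen: O2-H2 breaks and O5-H2 forms. Around these three, C3-C6 drops to a single bond, C3-O2 rises to a double bond and C7-O5 drops to a single bond. At the transition state the reacting atoms form a ring of six atoms.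

Where does the charge sit along this path, and on which atom does it change the most?

In e, and in the order reactant end of the path, transition state, product end, the named atoms bear these IAO charges, at B3LYP-D3(BJ)/def2-SVP: C6 -0.33, -0.27, -0.20; C3 0.34, 0.42, 0.41; O2 -0.47, -0.46, -0.51; H2 0.36, 0.34, 0.37; O5 -0.29, -0.48, -0.43; C7 0.40, 0.27, 0.20.

O5 is the ketene oxygen, bonded only to C7 at the start and the atom that receives H2. In the computed charges, among the named atoms O5 has become more negative by 0.19 e on the way to the transition state, more than any other. As to the timing, most of the shift in charge on the named atoms is done by the transition state.

The next question concerns the bonds. Three of them form or break in the same step; how far has each come at the saddle point?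

In the order reactant end of the path, transition state, product end, the bonds that change have these Wiberg orders (IAO basis, at B3LYP-D3(BJ)/def2-SVP): C6-C7 0.07, 0.70, 0.94; O5-H2 0.00, 0.38, 0.84; O2-H2 0.81, 0.46, 0.00; C3-C6 1.60, 1.13, 0.96; C3-O2 1.09, 1.37, 1.70; C7-O5 2.02, 1.34, 1.09.

C6-C7 is the bond between the carbon next to the amide carbon and the ketene carbon; O2-H2 is the hydroxyl bond of the starting enol. The calculation finds that of the bonds that form or break, C6-C7, which forms, has come furthest at the transition state, 73% of its change in bond order, and O2-H2, which breaks, least, 44%. How evenly the three are spread is put into a single figure: the synchronicity at the transition state is 0.83: it is counted only over the bonds that form or break (C6-C7, O5-H2 and O2-H2), not over those that only change their order, and 1 would mean that all of them have gone through the same share of their change in bond order.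

What remains is the height of the climb, and for this step the computed path shows a 33.0 kcal/mol barrier in electronic energy above the minimum at the reactant end of the path at ωB97M-V/def2-TZVP//B3LYP-D3(BJ)/def2-SVP in the gas phase.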